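In `C[N:8](C(N)O)[O:1][CH2:2]C>>C[N+:8](C(N)O)([O-:1])[CH2:2]C`, C2-O1 is the bond to be broken and C2-N8 the bond to be made. This step is classed by the bonds that change in it: a carbon-nitrogen bond forms and a carbon-oxygen bond breaks; the other members are steps that start from one molecule, taken from two public data sets and computed anew, that share this pattern. Of a structure only the changing bonds, and which of them have an atom in common, decide on membership; 10 non-hydrogen atoms is the largest member's size.

The reactant is a neutral, acyclic hydroxylamine derivative in which N8 and O1 are directly bonded. N8 carries three single bonds: one to O1, one to a methyl group, and one to a carbon that itself bears an amino group, a hydroxyl group and a hydrogen atom. O1 has two single bonds, one to N8 and one to C2. C2 is the methylene carbon of an ethyl group, so it bears two hydrogen atoms and a methyl group in addition to its bond to O1. Neither N8 nor O1 bears a formal charge in this drawing. C2 is the atom common to the two changing bonds: C2-O1 breaks and C2-N8 forms, so the ethyl group exchanges its attachment at O1 for one at N8. The product is an amine oxide: N8 now has four single bonds and a formal positive charge, and O1, bound to N8 alone, bears a formal negative charge.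

Measured from the minimum at the reactant end of the path, the two barriers share one level, B3LYP-D3(BJ)/def2-SVP in the gas phase, which also gave geometries and harmonic frequencies; in this class one molecule passes through the saddle point. The zero-point energy is the vibrational energy left at absolute zero; the saddle point's share less the starting point's is added to the electronic barrier. A correction of -2.0 kcal/mol leads from this step's barrier of 73.6 kcal/mol in electronic energy to 71.6 kcal/mol with zero-point energy. Among 111 steps of this class the correction runs from -2.2 kcal/mol to -1.4 kcal/mol in four cases of five, with -1.9 kcal/mol as its median; the step told here lies inside that range. With 1.9 kcal/mol taken off, the electronic barrier met the barrier with zero-point energy within 0.5 kcal/mol in at least four of five counted steps; the same serves for a further step of the class. For this step the median correction gives 71.7 kcal/mol, the computed barrier 71.6 kcal/mol: a gap of 0.1 kcal/mol, inside the margin.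

How often such an estimate holds was counted on some computed cases of the class; for further cases it may hold less often.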